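`CC(C)[C:6]1([S@@:9](C)=[O:4])CC[CH2:7]1`

On C6 of the four-membered ring in `CC(C)[C:6]1([S@@:9](C)=[O:4])CC[CH2:7]1` sit an isopropyl group and a methylsulfinyl group, joined through its sulfur S9, which bears the oxygen O4. Beside C6 in the ring stands C7, a methylene carbon with H7 as one of its two hydrogens. The right-hand side of the reaction holds two molecules, `CC(C)[C:6]1=[CH:7]CC1` and `C[S:9][OH:4]`. The step drawn here, read from left to right, is a sulfoxide syn elimination. One molecule gives two here. H7 and S9 sit on neighbouring ring carbons, and O4, on S9, is the atom that takes up H7. Two bonds break, C7-H7 and C6-S9, and one forms, H7-O4. The whole sulfur group leaves the ring and takes H7 with it. C6-C7 rises to a double bond, and that double bond inside the four-membered ring is what is new in the hydrocarbon: C6 now bears the isopropyl group and no sulfur, and C7 bears a single hydrogen. New in the small molecule is the oxygen-hydrogen bond, and its sulfur-oxygen link, drawn double on the left, is drawn single on the right. In this class one molecule passes through the saddle point; its barriers here are measured from the reactant at its lowest located minimum, at B3LYP-D3(BJ)/def2-SVP, on that level's own geometries and harmonic frequencies, the gas ideal at 1 atm, 298.15 K. From electronic to Gibbs free energy a barrier adds three changes: zero-point energy, thermal enthalpy, and entropy times minus the temperature. In free energy the barrier of this step reads 20.8 kcal/mol, in electronic energy 25.8 kcal/mol: they differ by the correction, -5.0 kcal/mol. Taken alone the entropy term amounts to -0.7 kcal/mol; with one molecule, translation is kept and rotation nearly so, and what changes is vibration. Four in five of 127 counted steps of the class show a correction from -5.0 kcal/mol to -3.4 kcal/mol, median -4.1 kcal/mol; this step's correction lies at the lower end of that range. A margin of 0.9 kcal/mol around the electronic barrier less 4.1 kcal/mol took in at least four in five of these steps: keep it for a further step. On this step the rule predicts 21.7 kcal/mol, the calculation finds 20.8 kcal/mol, 0.9 kcal/mol away, inside the margin. This step's electronic barrier is better taken from ωB97M-V/def2-TZVP, which on the same geometries gives 38.0 kcal/mol.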